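This case opens at the reactant end of the path, with the open chain `O[CH:8](/[N:9]=[NH+:2]\[CH2-:3])[OH:4]`. Read along its heavy atoms, the chain runs from C8 through N9 and N2 to C3. C8 carries one hydrogen and two hydroxyl groups, and the oxygen of one of these is labelled O4. The drawn double bond joins the two nitrogens. N2 bears one hydrogen and the formal positive charge, and C3 is a methylene end with the formal negative charge. The two charges sit on neighbouring atoms. N9 carries no hydrogen on either side.

The reaction as drawn is `O[CH:8](/[N:9]=[NH+:2]\[CH2-:3])[OH:4]>>O/[CH:8]=[N:9]\[NH:2][CH2:3][OH:4]`. On the right-hand side, C3 holds O4 with its hydrogen, N2 is a neutral nitrogen bearing its hydrogen, and C8 keeps the second hydroxyl group and its own hydrogen. The formal charges are gone from the drawing, and neither structure contains a ring. Two bonds to O4 are at stake: C3-O4 forms and C8-O4 breaks, in the same step. C8-N9 rises to a double bond, and N2-N9 drops to a single bond. C3-N2 is drawn as a single bond on both sides. O4 is the atom to follow, with C3 and C8 as the two carbons it is measured against. What stays open is how high the shift of O4 stands and where along the path its transition state lies.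

What follows is electronic energy at B3LYP-D3(BJ)/def2-SVP in the gas phase wherever nothing else is named, with each barrier counted from the minimum at the reactant end of the path. By bond order is meant the Wiberg bond order in the IAO basis.

How far does O4 stand from C3 and from C8 on the climb? At 23% of the stretch of the path in which the bonds change the electronic energy at B3LYP-D3(BJ)/def2-SVP in the gas phase is 33.7 kcal/mol above the minimum at the reactant end of the path, with C3-O4 at 2.08 Å (bond order 0.23), C8-O4 at 1.49 Å (0.84).

Where does the transition state lie? The transition state lies at 45% of the stretch of the path in which the bonds change, and judged by how far the bond changes have come, the transition state is central.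

How high does it stand? The climb to it comes out as a barrier in electronic energy above the minimum at the reactant end of the path at B3LYP-D3(BJ)/def2-SVP in the gas phase that comes to 38.4 kcal/mol. Beside it stands a barrier in electronic energy above the minimum at the reactant end of the path at ωB97M-V/def2-TZVP//B3LYP-D3(BJ)/def2-SVP in the gas phase that comes to 33.4 kcal/mol. The path runs in one stage.

The bonds to read beyond the transition state are again C3-O4 and C8-O4. At 75% of the stretch of the path in which the bonds change the electronic energy at B3LYP-D3(BJ)/def2-SVP in the gas phase is 24.6 kcal/mol above the minimum at the reactant end of the path, with C3-O4 at 1.55 Å (bond order 0.84), C8-O4 at 1.94 Å (0.25). At 75% of that stretch the path is not yet at its end: the energy there lies 49.3 kcal/mol above the minimum at the product end of the path. The step has a reaction energy of -24.7 kcal/mol in electronic energy between the minima at the two ends of the path at B3LYP-D3(BJ)/def2-SVP in the gas phase.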